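The step `c12ccccc1ccc(CC[C:2](N)[C@@H]1[C@H](C1)C(=O)O)c2.C(#N)[CH:9]=[CH2:6]>>C(c1ccc2ccccc2c1)C[C@:2]([CH2:6][CH:9]C#N)(N)[C@H]1C[C@@H]1C(O)=O` asks for one new bond, C2-C6, joining the carbon that bears the amino group to the methylene end of the acrylonitrile. As drawn, no bond breaks, and C6-C9 becomes single. The step is an addition of a carbon radical to an alkene bearing an acceptor group. C2 carries the amino group, a chain that terminates in a naphthyl group, and a cyclopropane ring. That ring bears a carboxylic acid group. In the other partner, C9 holds the cyano group and one hydrogen, and C6 holds two hydrogens. In the product, C2 has four substituents and C9, next to the cyano group, is the new radical carbon. How far apart are C2 and C6 in the transition structure? And how much has C6-C9 stretched there, compared with the alkene? The alkene partner shows C6-C9 at 1.33 Å at the path's reactant end. The computed saddle point has C2-C6 measuring 2.24 Å in the transition structure, alongside C6-C9 measuring 1.37 Å in the transition state. The same two bonds give C2-C6 measuring 1.57 Å in the path's last minimum and C6-C9 measuring 1.49 Å at the path's end. What energy does it take to reach the transition state, and where does the step finish? These questions call for a convention: here, gas-phase free energy (low modes after Grimme, at 298 K and 1 atm) is meant, measured from the complex of the two partners. The energies and geometries are those of OrbMol v2 (a neural network potential). The calculation shows a barrier of 4.9 kcal/mol. The balance of the step is a reaction energy of -11.9 kcal/mol, from the first minimum to the last. Just one starting conformer and arrangement of the partners was followed. The potential imitates ωB97M-V in def2-TZVPD.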